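`C[C:8](=[O:1])[N:9](c1ccncc1)[SiH3:2]>>C/[C:8]([O:1][SiH3:2])=[N:9]\c1ccncc1`

`CC[N:9]([SiH3:2])[C:8](C)=[O:1]>>CC/[N:9]=[C:8](\C)[O:1][SiH3:2]`

The two reactions drawn here belong to one class: read from left to right, each is a 1,3-shift of a silyl group from nitrogen to oxygen.

The one difference between the two starting materials is the group on N9: a pyridine ring in the 4-pyridyl member, an ethyl chain in the ethyl member. Everything else in the two drawings is identical. Each molecule is an amide of acetic acid: C8 carries a methyl group and a double bond to O1, and a single bond joins C8 to N9. N9 has three partners, namely C8, the silyl silicon Si2 and the group that varies. The group of the 4-pyridyl member is a six-membered ring holding one nitrogen, attached through the ring carbon opposite that nitrogen. The group of the ethyl member is a two-carbon chain, attached through its methylene end. In both reactions the Si2-O1 bond forms and the Si2-N9 bond breaks. In the same step N9-C8 rises to a double bond and C8-O1 drops to a single bond. The varied group sits directly on N9, a reacting atom, and it stays there in the product. Each product is a silyl imidate: C8 holds the methyl group, O1 and a double bond to N9, O1 carries the silyl group, and N9 keeps C8 and the varied group.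

Which barrier is the lower is said only for gaps over 1.0 kcal/mol; for either member a barrier is the height above the reactant at its lowest located minimum; the level and the medium stay the same throughout: B3LYP-D3(BJ)/def2-SVP, in the gas phase; each structure is optimised at B3LYP-D3(BJ)/def2-SVP, and the harmonic frequencies are computed on it at the same level; 298.15 K and 1 atm, ideal gas, are the conditions of the free energies. The 4-pyridyl member's barrier stands at 11.6 kcal/mol and the ethyl member's at 13.6 kcal/mol in electronic energy; between the two lies a gap of 2.0 kcal/mol, the 4-pyridyl member being the lower. In free energy the barrier is 12.3 kcal/mol for the 4-pyridyl member and 12.8 kcal/mol for the ethyl member; at 0.5 kcal/mol apart the two are too close to call. Between electronic energy and free energy the two barriers move by +0.7 kcal/mol (the 4-pyridyl member) and -0.8 kcal/mol (the ethyl member); with its sign, as the ethyl member's barrier less the 4-pyridyl member's, the gap reads +2.0 kcal/mol and then +0.5 kcal/mol: a move of 1.5 kcal/mol. Across 236 counted pairs of 163 reactions in this class, a barrier's move has a median size of 0.6 kcal/mol, a gap's move one of 0.5 kcal/mol, and eight of ten gaps move by no more than 1.2 kcal/mol; of the 158 pairs whose gap is called in electronic energy, the order in free energy is the same in 127, the reverse in 2 and too close to call in 29; this pair is one of those counted. Where a further pair of the class comes in, what the gap is in electronic energy serves as the estimate in free energy, and eight of ten stay within 1.2 kcal/mol of that; the barriers themselves move somewhat further: 0.6 kcal/mol in the median against 0.5 kcal/mol, less than twice as far; how true the harmonic treatment is lies outside these numbers. The gap of this pair moves by 1.5 kcal/mol, which lies beyond the 1.2 kcal/mol that covers eight cases of ten; the order of the two is called in electronic energy and too close to call in free energy.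

How often such an estimate holds was counted on some computed cases of the class; for further cases it may hold less often.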